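`O=[N+]([O-])c1ccc(-c2cc[c:9](-[c:7]3[n:8][o:5][c:1](=O)[o:4]3)cc2)cc1>>O=[C:1]=[O:5].O=[N+]([O-])c1ccc(-c2cc[c:9]([N:8]=[C:7]=[O:4])cc2)cc1`

`COC(=O)Oc1cc[c:9](-[c:7]2[n:8][o:5][c:1](=O)[o:4]2)cc1>>COC(=O)Oc1cc[c:9]([N:8]=[C:7]=[O:4])cc1.O=[C:1]=[O:5]`

The two reactions shown share their class: either one, taken from left to right as drawn, is a loss of carbon dioxide from a dioxazolone to an isocyanate (the Lossen type).

The 4-nitrophenyl member and the methoxycarbonyloxy member share one reacting core: a five-membered dioxazolone ring of C7, N8, O5, C1 and O4, attached through C7 to C9 of a benzene ring, with a carbonyl oxygen on C1. Each left-hand side is this single molecule. Each right-hand side holds two molecules: carbon dioxide, which contains C1 and O5, and an aryl isocyanate, in which C9 carries the chain N8, C7, O4. The same bonds change in both members. C9-N8 forms and is the one new bond between atoms that were unbonded on the left-hand side. C9-C7 breaks, N8-O5 breaks and C1-O4 breaks. C7-O4 rises to a double bond, and O5-C1 rises to a double bond.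

The one group changed from member to member stands on the benzene carbon para to C9: a 4-nitrophenyl group, attached through a ring carbon, in the 4-nitrophenyl member, and a methoxycarbonyloxy group, attached through an oxygen, in the methoxycarbonyloxy member. On both sides of each reaction, this group stands neither on an atom whose bonds change nor next to one. Its point of attachment lies three ring bonds away from C9, which bears C7 on the left-hand side and N8 on the right-hand side.

Lower means more negative or less positive, and a lower member is named only where the two differ by more than 1.0 kcal/mol; either member's reaction energy is a difference between the separate, relaxed molecules of the two sides: right-hand side less left-hand side; only the medium changes; the reaction energies stay electronic and at B3LYP-D3(BJ)/def2-SVP; in the solvent model no structure is relaxed again: reactants and products stand as optimised in the gas phase.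

Taken in the gas phase, the reaction energy is -41.6 kcal/mol in the 4-nitrophenyl member's case and -40.4 kcal/mol in the methoxycarbonyloxy member's: the 4-nitrophenyl member is lower in reaction energy by 1.2 kcal/mol.

In a conductor-like polarizable continuum model of acetonitrile the 4-nitrophenyl member shows a reaction energy of -40.5 kcal/mol, the methoxycarbonyloxy member one of -39.6 kcal/mol, 0.9 kcal/mol from each other: no lower member is named.

The difference, the methoxycarbonyloxy member's reaction energy less the 4-nitrophenyl member's, is itself a reaction energy: that of a formal exchange, the methoxycarbonyloxy member's reaction run forwards and the 4-nitrophenyl member's run backwards.

Putting the conductor-like model of acetonitrile in place of the gas phase shifts the 4-nitrophenyl member's reaction energy by +1.1 kcal/mol and the methoxycarbonyloxy member's by +0.8 kcal/mol; that takes the difference from +1.2 kcal/mol to +0.9 kcal/mol: a change of 0.3 kcal/mol.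

The count for this class covers 269 pairs built from 190 reactions: by size, reaction energies shift by 1.1 kcal/mol in the median and differences change by 0.2 kcal/mol; eight in ten differences change by no more than 0.5 kcal/mol; for the 104 pairs that can be ranked in the gas phase, the ranking in the conductor-like model of acetonitrile is the same in 96, reversed in none and too close to call in 8; this pair is part of that count.

For one more pair from the class, carry the difference in the gas phase over unchanged; eight times out of ten the difference in the conductor-like model of acetonitrile lies within 0.5 kcal/mol of that; of the 104 ranked pairs the ranking survives in 96; single reaction energies are shifted at least twice as much, 1.1 kcal/mol against 0.2 kcal/mol in the median; the 0.5 kcal/mol reflects how the differences scatter, not how accurate the continuum model is.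

Held against that rule, this pair's difference changes by 0.3 kcal/mol, within the rule's 0.5 kcal/mol; in the gas phase the lower reaction energy belongs to the 4-nitrophenyl member; in the conductor-like model of acetonitrile the call is too close.

How often such an estimate holds was counted on some computed cases of the class; for further cases it may hold less often.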